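Look at what sits around the reacting atoms in `COC(=O)Oc1ccc[c:3]([O:6]/[C:7](C(F)(F)F)=[N:8]/C)c1>>COC(=O)Oc1ccc[c:3]([N:8](C)[C:7](C(F)(F)F)=[O:6])c1`. C7 carries the trifluoromethyl group and is double-bonded to N8, which bears a methyl group. O6 joins C7 to C3, a carbon of the benzene ring, and that ring carries a methyl carbonate group meta to C3. What must change? C3-N8 forms and C3-O6 breaks, so the ring moves from O6 to N8. On the right of the arrow, O6-C7 rises to a double bond and C7-N8 drops to a single bond. The step drawn here, read from left to right, is a Chapman rearrangement.

How high should the barrier be? The forecaster pictured the nitrogen lone pair attacking C3 through a cyclic arrangement that holds C3, O6, C7 and N8. It reasoned that the trifluoromethyl group would make O6 a better leaving group and the product carbonyl especially stable (the latter is mistaken, as such a group tends to destabilise an adjacent carbonyl). The forecaster expected this to lower the barrier and make the reaction energy more negative. The forecaster thought the carbonate group would have a small effect on the barrier. The forecaster expected a severe geometric cost in the attack on C3 to stand against these helps. It reasoned that the reaction should release energy because a carbon-nitrogen double bond and an aryl-oxygen single bond would give way to a carbon-oxygen double bond and an aryl-nitrogen single bond.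

Now you need a convention for the numbers: unless something else is named, an energy here is an electronic energy at ωB97M-V/def2-TZVP on geometries from B3LYP-D3(BJ)/def2-SVP in the gas phase and a barrier is counted from the reactant at its lowest located minimum. The calculation gives a 42.7 kcal/mol barrier at ωB97M-V/def2-TZVP//B3LYP-D3(BJ)/def2-SVP in the gas phase, in electronic energy, above the reactant at its lowest located minimum. The blind forecast of 38.0 kcal/mol for the barrier in electronic energy above the reactant at its lowest located minimum at ωB97M-V/def2-TZVP//B3LYP-D3(BJ)/def2-SVP in the gas phase came out 4.7 kcal/mol too low.

So what happens when you go beyond the bare electronic energy? With zero-point energy you get a 40.8 kcal/mol barrier at ωB97M-V/def2-TZVP//B3LYP-D3(BJ)/def2-SVP in the gas phase, in electronic energy with zero-point energy, above the reactant at its lowest located minimum. Enthalpy gives a 40.8 kcal/mol barrier at ωB97M-V/def2-TZVP//B3LYP-D3(BJ)/def2-SVP in the gas phase, in enthalpy, above the reactant at its lowest located minimum. The free energy of activation is the free-energy difference between the saddle point and the reactant, the quantity that enters a rate expression. For this step you find a 40.7 kcal/mol barrier at ωB97M-V/def2-TZVP//B3LYP-D3(BJ)/def2-SVP in the gas phase, in free energy (harmonic, 1 atm), above the reactant at its lowest located minimum. Treat the low modes differently and you have a 40.7 kcal/mol barrier at ωB97M-V/def2-TZVP//B3LYP-D3(BJ)/def2-SVP in the gas phase, in free energy (low modes after Grimme, 1 atm), above the reactant at its lowest located minimum. And the standard state? Changing it gives a 40.7 kcal/mol barrier at ωB97M-V/def2-TZVP//B3LYP-D3(BJ)/def2-SVP in the gas phase, in free energy (harmonic, 1 M), above the reactant at its lowest located minimum, and with the low-mode treatment a 40.7 kcal/mol barrier at ωB97M-V/def2-TZVP//B3LYP-D3(BJ)/def2-SVP in the gas phase, in free energy (low modes after Grimme, 1 M), above the reactant at its lowest located minimum.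

What if you keep the structures and swap the method? On the geometries optimised at B3LYP-D3(BJ)/def2-SVP, the saddle point's and those of the minima on both sides, the barrier in electronic energy above the reactant at its lowest located minimum in the gas phase comes to 43.2 kcal/mol at B3LYP-D3(BJ)/def2-SVP, 46.5 kcal/mol at M06-2X/def2-TZVP, 42.9 kcal/mol at PBE0-D3(BJ)/def2-SVP and 42.7 kcal/mol at ωB97M-V/def2-TZVP. Measured from the geometry's own method, going from B3LYP-D3(BJ)/def2-SVP to M06-2X/def2-TZVP//B3LYP-D3(BJ)/def2-SVP, in electronic energy in the gas phase, raises the barrier, counted from the reactant at its lowest located minimum, by 3.3 kcal/mol. Going from B3LYP-D3(BJ)/def2-SVP to PBE0-D3(BJ)/def2-SVP//B3LYP-D3(BJ)/def2-SVP, in electronic energy in the gas phase, moves the barrier, counted from the reactant at its lowest located minimum, by 0.3 kcal/mol: the two values count as about the same.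

Where does the step lead? The path reaches a reaction energy of -19.1 kcal/mol at ωB97M-V/def2-TZVP//B3LYP-D3(BJ)/def2-SVP in the gas phase, in electronic energy, between the minima at the two ends of the path. A second value is a reaction energy of -19.6 kcal/mol at B3LYP-D3(BJ)/def2-SVP in the gas phase, in electronic energy, between the minima at the two ends of the path. Next comes a reaction energy of -21.5 kcal/mol at ωB97M-V/def2-TZVP//B3LYP-D3(BJ)/def2-SVP in the gas phase, in electronic energy, between the reactant and the product, each at its lowest located minimum. The blind forecast of -21.0 kcal/mol for the reaction energy in electronic energy between the reactant and the product, each at its lowest located minimum at ωB97M-V/def2-TZVP//B3LYP-D3(BJ)/def2-SVP in the gas phase came out 0.5 kcal/mol too high, which counts as a hit.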